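In `N[CH:1]=[C:7]=[CH:2][O:8][CH3:6]` the central carbon C7 is doubly bonded to C1 on one side and to C2 on the other. C1 carries the amino group and one hydrogen. C2 carries one hydrogen and the methoxy oxygen O8, and O8 is joined to the methyl carbon C6, one of whose hydrogens is H6. The products are `[O:8]=[CH2:6]` and `N[CH2:1][C:7]#[CH:2]`, and the changes can be read off by setting them beside the reactant. C6-H6 breaks and C1-H6 forms, so the hydrogen passes from the methyl carbon to the carbon that bears the amino group. C2-O8 breaks, which frees the oxygen together with C6. C6-O8 rises to a double bond, C2-C7 rises to a triple bond, and C1-C7 drops to a single bond. At the saddle point the reacting atoms C1, C7, C2, O8, C6 and H6 form a ring of six atoms.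

An energy needs a convention, which is this: the level is B3LYP-D3(BJ)/def2-SVP in the gas phase and the energies are given in electronic energy, unless something else is named; a barrier is counted from the minimum at the reactant end of the path. The saddle point and the minima on both sides were optimised at B3LYP-D3(BJ)/def2-SVP, and every other level enters as a single point on those structures. How much does the barrier of this step move when the level is changed? What does the reaction energy become at each level?

The shifts come before the barriers themselves. For the same basis set, going from B3LYP-D3(BJ)/def2-SVP to B3LYP/def2-SVP//B3LYP-D3(BJ)/def2-SVP, in electronic energy in the gas phase, raises the barrier, counted from the minimum at the reactant end of the path, by 1.1 kcal/mol. For the remaining level, going from B3LYP-D3(BJ)/def2-SVP to ωB97M-V/def2-TZVP//B3LYP-D3(BJ)/def2-SVP, in electronic energy in the gas phase, raises the barrier, counted from the minimum at the reactant end of the path, by 2.5 kcal/mol.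

As for the heights, with the saddle point and the minima on both sides kept as optimised at B3LYP-D3(BJ)/def2-SVP, the barrier in electronic energy above the minimum at the reactant end of the path in the gas phase comes to 56.0 kcal/mol at B3LYP-D3(BJ)/def2-SVP, 57.1 kcal/mol at B3LYP/def2-SVP and 58.5 kcal/mol at ωB97M-V/def2-TZVP.

The energy between the two ends of the path is taken in the same order of levels. The geometry's own level yields a 23.5 kcal/mol reaction energy in electronic energy between the minima at the two ends of the path at B3LYP-D3(BJ)/def2-SVP in the gas phase. Next comes a 23.1 kcal/mol reaction energy in electronic energy between the minima at the two ends of the path at B3LYP/def2-SVP//B3LYP-D3(BJ)/def2-SVP in the gas phase. The list closes with a 17.5 kcal/mol reaction energy in electronic energy between the minima at the two ends of the path at ωB97M-V/def2-TZVP//B3LYP-D3(BJ)/def2-SVP in the gas phase.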